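`CCOC(=O)[C@:7]1(CC)[CH2:3][C:9](=O)[O:4]1`

C3-C9 and C7-O4 are the two bonds to break in `CCOC(=O)[C@:7]1(CC)[CH2:3][C:9](=O)[O:4]1>>CCOC(=O)[C:7](CC)=[CH2:3].O=[C:9]=[O:4]`. The step drawn here, read from left to right, is a loss of carbon dioxide from a beta-lactone ([2+2] cycloreversion to an alkene). Left side first: one molecule, a four-membered lactone ring with an ethyl ester attached to it. Round the ring, C7 is bonded to C3, C3 to C9, C9 to O4, and O4 back to C7. C9 is the lactone carbonyl carbon, double-bonded to an oxygen outside the ring, and O4 is the ring oxygen. C3 is a methylene carbon with two hydrogens. C7 has two substituents outside the ring, an ethyl group and an ethoxycarbonyl group, and it carries the stereo mark of the drawing. Right side: two molecules. One is carbon dioxide, built from C9, O4 and the carbonyl oxygen of the lactone. The other is an open-chain ethyl ester with a terminal alkene: C3 is now its methylene end, and C7 bears the ethyl group and the ester carbonyl, with no stereo mark. C3-C7 rises to a double bond, and O4-C9 rises to a double bond; each of these pairs was already joined by a single bond in the ring. The comparison is of electronic energies in the gas phase; reaction energies are differences between the separate, relaxed molecules of the two sides; one set of geometries, optimised at B3LYP-D3(BJ)/def2-SVP, serves both levels. The reaction energy of this step is -10.7 kcal/mol at B3LYP-D3(BJ)/def2-SVP, -16.5 kcal/mol at B3LYP-D3(BJ)/def2-TZVP; that is a shift of -5.8 kcal/mol. In this class, with 172 steps counted, the same change of level shifts the reaction energy by -6.0 kcal/mol in the median, by -6.7 kcal/mol to -5.1 kcal/mol in eight of ten; among those counted, this step lies inside that span. With a further step of this class in hand, take 6.0 kcal/mol off the value at B3LYP-D3(BJ)/def2-SVP, and the result estimates that step's reaction energy at B3LYP-D3(BJ)/def2-TZVP, allowing 0.9 kcal/mol, that span's farthest reach from its median; it is the shift's spread that the margin measures: how near either level comes to the true value is another matter. For this step the rule yields -10.7 kcal/mol less 6.0 kcal/mol, that is -16.7 kcal/mol; the value computed at B3LYP-D3(BJ)/def2-TZVP is -16.5 kcal/mol; the two values lie 0.2 kcal/mol apart, inside the margin.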